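How high is the barrier for this addition, and how long is the new bond at the transition state?

Let us begin with a forecaster. It could see the structures and the bonds that change, and it could see no number from the calculation. The reaction before it was `[c:8]12[CH:6]NC(=O)OC(C)(C)c2cc(O)cc1.O(C)C([CH:4]=[CH2:3])=O>>[C@@H:6]1([CH2:3][CH:4]C(OC)=O)[c:8]2c(cc(O)cc2)C(C)(OC(=O)N1)C`. As drawn, the step is an attack of a carbon radical on an alkene bearing an acceptor group. C6 is the radical carbon of the substrate, bonded to the ring carbon C8 and to the carbamate nitrogen. C3 is the methylene end of the methyl acrylate, and C4 next to it bears the ester group. C6-C3 forms, and C3-C4 becomes a single bond.

The forecaster reasoned that the unpaired electron on C6 would spread into the ring and draw help from the nitrogen lone pair. It concluded that the radical should be fairly stabilised and nucleophilic. It expected a good polar match with the acrylate, and it expected partial charge transfer to lower the barrier. The forecaster argued that the addition would give up much of the stabilisation at C6, and it judged that the radical at C4 would be stabilised less strongly. That loss should make the barrier larger than for a simple alkyl radical. The forecaster assumed that the two partners would be appreciably bound before reaction. It expected the nitrogen-hydrogen group or the phenol to interact with the ester carbonyl, and it expected the ring to stack against the acrylate. That binding should add to the barrier. The forecaster reasoned that the stabilised radical should give a slightly later transition state. It expected a long C6-C3 bond there all the same.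

Now for the calculation: counting starts at the complex of both partners, with gas-phase electronic energy. A neural network potential named OrbMol v2 yielded both energies and geometries.

The height you asked about comes out as a 13.2 kcal/mol barrier. The blind forecast of 12.0 kcal/mol for the barrier lies 1.2 kcal/mol under the calculated value. Across the whole step the calculation gives a reaction energy of -7.1 kcal/mol between the two end minima. The start is one located arrangement of the partners, in one conformer, which need not be the lowest.

Now the geometry, beginning with the bonds beside the reacting atoms. The optimised structures have a C3-C4 distance of 1.32 Å at the path's start and C6-C8 measuring 1.41 Å in the path's first minimum. The same two bonds show C3-C4 of length 1.37 Å at the transition state and C6-C8 measuring 1.46 Å in the transition structure. Next come C3-C4 measuring 1.48 Å at the product end and C6-C8 measuring 1.51 Å at the product end. For the new bond, the computation yields C6-C3 at 1.54 Å at the product end and C6-C3 measuring 2.14 Å in the transition state. The forecast of 2.24 Å for C6-C3 is 0.10 Å longer than the calculated value. The potential imitates ωB97M-V in def2-TZVPD. Not drawn is a hydrogen bond at the start, from a hydrogen on nitrogen of the substrate to a carbonyl oxygen of the methyl acrylate.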